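I start with the groups on the reacting atoms in `N#CC[N:9]=[N+:6]=[N-:5].COC(OC)[C:8](C)=[CH2:1]>>COC(OC)[C@:8]1(C)[N:9](CC#N)[N:6]=[N:5][CH2:1]1`. C8 carries a methyl group and a carbon bearing two methoxy groups. C1 is a bare methylene end. N9 carries the cyanomethyl group. N5 is the terminal nitrogen and carries no group at all. N6 stands between N9 and N5.

The step drawn here, read from left to right, is a 1,3-dipolar cycloaddition of an azide to an alkene.

Partner A is `N#CC[N:9]=[N+:6]=[N-:5]`, which bears N5, N6 and N9, and partner B is `[CH2:1]=[C:8](C)C(OC)OC`, which bears C1 and C8.

Now I count the bonds. Two bonds form: N9-C8 and N5-C1. C8-C1 drops to a single bond. N9-N6 drops to a single bond too. The drawn product holds a ring of five atoms: C1, C8, N9, N6 and N5. C8 ends up with four non-hydrogen neighbours.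

What would one expect from the drawing alone? The forecaster reasoned that N5 and C1 would meet easily, since both would be open ends. It expected N9-C8 to trail because C8 would be a quaternary centre in the making. The forecaster concluded that N5-C1 would be further along at the transition state. It guessed a distance for each forming bond, with N9-C8 the longer of the two. The forecaster reasoned that neither partner would bear a strong activating group, and it expected a slow addition.

I commit to the geometry next. How long are the two forming bonds at the saddle point? The optimised structure has lengths of 2.22 Å for N9-C8 and 2.10 Å for N5-C1 at the transition state. Take N9-C8: the forecast of 2.40 Å for N9-C8 was 0.18 Å too long. The forecast of 2.12 Å for N5-C1 was 0.02 Å too long, which counts as a hit. For scale, I turn to the closed ring, which has an N9-C8 distance of 1.48 Å at the product end of the path and an N5-C1 distance of 1.48 Å.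

Distances alone leave me short of a measure of progress, so I need one. By bond order is meant the Wiberg bond order in the IAO basis, by charge the IAO charge, at B3LYP-D3(BJ)/def2-SVP. With that measure, the saddle point has N9-C8 with a bond order of 0.27 at the transition state and N5-C1 with a bond order of 0.38. N9-C8 stands at 28% of its change in bond order, and N5-C1 stands at 38% of its change in bond order. The blind forecast that N5-C1 would be further along than N9-C8 at the transition state has the numbers leaning in its favour: they put N5-C1 ahead, though not by enough on every measure for a firm call.

Next I check the two drawn double bonds that become single. The calculation has N9-N6 with a bond order of 1.40 at the transition state and C8-C1 with a bond order of 1.52.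

Where between the two ends does this point lie? On average the two forming bonds stand at 33% of their change in bond order, and the transition state is early. The path has a single stage.

Which partner gives electrons? Partner B has given up 0.11 e of charge at the transition state, and partner A has taken up 0.11 e of charge at the transition state.

Now I move on to energies. Unless the sentence names something else, read every energy as electronic energy at ωB97M-V/def2-TZVP on geometries from B3LYP-D3(BJ)/def2-SVP in the gas phase and every barrier as measured from the complex of the two partners.

What does it cost to bend each partner into shape? Partner A demands an electronic distortion energy of partner A of 21.4 kcal/mol at B3LYP-D3(BJ)/def2-SVP in the gas phase. Partner B demands an electronic distortion energy of partner B of 8.1 kcal/mol at B3LYP-D3(BJ)/def2-SVP in the gas phase. Against those costs stands an electronic interaction energy of -19.6 kcal/mol between the two distorted partners at the transition state at B3LYP-D3(BJ)/def2-SVP in the gas phase.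

How high is the step? The calculation arrives at a barrier of 22.0 kcal/mol above the complex of the two partners, in electronic energy at ωB97M-V/def2-TZVP//B3LYP-D3(BJ)/def2-SVP in the gas phase. The blind forecast of 24.0 kcal/mol for the barrier in electronic energy above the complex of the two partners at ωB97M-V/def2-TZVP//B3LYP-D3(BJ)/def2-SVP in the gas phase was 2.0 kcal/mol too high, which counts as a hit.

Where does the step end? With the ring closed, the path comes to a reaction energy of -27.7 kcal/mol between the minima at the two ends of the path, in electronic energy at ωB97M-V/def2-TZVP//B3LYP-D3(BJ)/def2-SVP in the gas phase.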